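Which groups sit at the reacting atoms? The reaction as drawn is `C[SiH:2](C)[C:8](c1ccco1)=[O:3]>>C[SiH:2](C)[O:3][C:8]c1ccco1`. Si2 carries two methyl groups and one hydrogen, and its fourth bond goes to C8. C8 is a carbonyl carbon: it holds O3 by a double bond, and its third bond goes to a furan ring, at the ring carbon next to the ring oxygen. O3 bears nothing beyond C8.

What kind of step is this? As drawn, from left to right, this step is a 1,2-shift of silicon from carbon to oxygen in an acylsilane.

Which bonds change between the labelled atoms? Si2-O3 forms and Si2-C8 breaks. C8-O3 drops to a single bond. The silyl group shifts within one molecule, so reactant and product are isomers.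

What is new in the product, `C[SiH:2](C)[O:3][C:8]c1ccco1`? O3 now bridges Si2 and C8. C8 bears two groups, O3 and the furan ring, and is drawn as a carbene carbon with two bonds.

Both barriers are electronic energies in the gas phase, counted from the reactant at its lowest located minimum, on geometries from B3LYP-D3(BJ)/def2-SVP. This step's barrier is 29.5 kcal/mol at M06-2X/def2-TZVP and 29.3 kcal/mol at ωB97M-V/def2-TZVP: it moves by -0.2 kcal/mol. That move has a median of -0.2 kcal/mol in its class (87 steps computed alike) and runs from -0.4 kcal/mol to 0.0 kcal/mol in eight of ten: this step lies inside that span. In the median the class hardly moves, by -0.2 kcal/mol: what matters is the allowance; the barrier at ωB97M-V/def2-TZVP of a next step computed alike is estimated by its barrier at M06-2X/def2-TZVP with the class's median added, give or take 0.2 kcal/mol: it held in eight of ten or more of these steps. Taken as it is, this step's barrier at M06-2X/def2-TZVP misses the one at ωB97M-V/def2-TZVP by 0.2 kcal/mol; once the median is added the distance is 0.0 kcal/mol (the sum: 29.3 kcal/mol): within the allowance. This step is one of the 87 steps counted.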